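Both reactants, the cyclopentyl lactone `O=[C:5]1[CH2:3][CH:9]=[CH:2][C@H:8](C2CCCC2)[O:1]1` and the trifluoromethyl lactone `O=[C:5]1[CH2:3][CH:9]=[CH:2][C@H:8](C(F)(F)F)[O:1]1`, are six-membered rings. Each ring holds an oxygen O1, a carbonyl carbon C5, a methylene carbon C3 and a double bond between C9 and C2. C8 closes the ring between C2 and O1, and it carries one hydrogen and the group that varies. Everything else is drawn alike in the two molecules.

What happens to these atoms? Carbon dioxide leaves and a diene stays behind. C3-C5 and C8-O1 break. C3-C9 and C2-C8 each rise to a double bond, C9-C2 drops to a single bond, and O1-C5 rises to a double bond in the departing carbon dioxide. The one change therefore sits directly on an atom that loses a bond.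

What should that change do? From the structures one would expect C8-O1 to stretch first, and C8 should take on partial positive character. The forecaster reasoned that a cyclopentyl group would stabilise that charge by donating electron density. It reasoned that the fluorines of a trifluoromethyl group would pull density away from C8 and make the charge costly. The forecaster expected the cyclopentyl member to have the lower barrier, and it expected a clear gap between the two members.

What follows is electronic energy at ωB97M-V/def2-TZVP on geometries from B3LYP-D3(BJ)/def2-SVP in the gas phase wherever nothing else is named, with each barrier counted from the reactant at its lowest located minimum. On the order of the two members, the blind forecast that the cyclopentyl member would have the lower barrier holds: the barrier in electronic energy above the reactant at its lowest located minimum at ωB97M-V/def2-TZVP//B3LYP-D3(BJ)/def2-SVP in the gas phase for the cyclopentyl member, 42.5 kcal/mol, is lower than that for the trifluoromethyl member, 49.7 kcal/mol. The blind forecast of 4.0 kcal/mol for the gap by which the cyclopentyl member would lie below the other, both barriers taken in electronic energy above the reactant at its lowest located minimum at ωB97M-V/def2-TZVP//B3LYP-D3(BJ)/def2-SVP in the gas phase, came out 3.2 kcal/mol too small. From one member to the other, the barrier in electronic energy above the reactant at its lowest located minimum at ωB97M-V/def2-TZVP//B3LYP-D3(BJ)/def2-SVP in the gas phase of the trifluoromethyl member lies 7.2 kcal/mol above that of the cyclopentyl member.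

What differs at the transition state? Bond orders are Wiberg bond orders in the IAO basis, at B3LYP-D3(BJ)/def2-SVP. The varied group stands on C8, and the bond to ask about is C8-O1. C8-O1 at the transition state of the cyclopentyl member, 2.23 Å, is longer than that bond at the transition state of the trifluoromethyl member, 2.12 Å. The other bond that breaks is C3-C5. C3-C5 at the transition state of the trifluoromethyl member, 1.79 Å, is longer than that bond at the transition state of the cyclopentyl member, 1.75 Å.

How far have these two bonds come? The mean share of their change in bond order that the two breaking bonds have made at the transition state of the cyclopentyl member, 53%, and that at the transition state of the trifluoromethyl member, 53%, are about the same. Which of them is further along in each member? C8-O1 is further along than C3-C5 at the transition state of the cyclopentyl member, and at the transition state of the trifluoromethyl member, C3-C5 is less advanced than C8-O1. How evenly do they change? The synchronicity at the transition state of the cyclopentyl member, 0.64, is smaller than that at the transition state of the trifluoromethyl member, 0.72. Where on the path do the saddle points stand? The transition state is central in both members.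

Where does the step end? The reaction energy in electronic energy between the separate, relaxed molecules of the two sides at ωB97M-V/def2-TZVP//B3LYP-D3(BJ)/def2-SVP in the gas phase for the trifluoromethyl member, 0.6 kcal/mol, is lower than that for the cyclopentyl member, 3.7 kcal/mol.

Does the barrier go along with the C8-O1 distance at the transition state?

In this pair the lower barrier in electronic energy above the reactant at its lowest located minimum at ωB97M-V/def2-TZVP//B3LYP-D3(BJ)/def2-SVP in the gas phase goes with the longer C8-O1 distance at the transition state.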